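Question: for the cycloaddition `CC(=O)O/[CH:6]=[CH:5]\[CH:1]=[CH2:9].N#C/[CH:8]=[CH:4]/Cl>>CC(=O)O[C@@H:6]1[CH:5]=[CH:1][CH2:9][C@H:8](C#N)[C@H:4]1Cl`, how high is the barrier, how long are the two forming bonds at the saddle point, and where on the path does the saddle point lie?

The forecaster could see the drawn structures, the list of bonds that change, the level and the medium; it saw none of the calculated values. To fix the names, partner A is `[CH2:9]=[CH:1]/[CH:5]=[CH:6]\OC(C)=O`, which bears C1, C5, C6 and C9, and partner B is `N#C/[CH:8]=[CH:4]/Cl`, which bears C4 and C8. The drawing shows an acetoxy group on C6, a chlorine on C4 and a cyano group on C8, while C9 is an unsubstituted methylene end. C9-C8 forms and C6-C4 forms, so a six-membered carbon ring closes. C1-C5 rises to a double bond, and each of C9-C1, C5-C6 and C8-C4 drops to a single bond.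

The forecaster reasoned that the ester oxygen on C6 feeds electrons into the four-carbon unit and that the cyano group draws them out of the two-carbon unit. It reasoned that the cyano group makes C4 the electrophilic carbon, so the bond from the oxygen-bearing C6 to C4 should be the shorter of the two. C9-C8 was expected to be clearly longer at that point. For the barrier, the forecaster thought that such a pairing of substituents should give a moderate value with a hybrid functional that includes dispersion. The forecaster pictured the ring as still open at the saddle point and expected an early transition state.

Now the answer from the calculation, beginning with geometry. The reacting atoms form a ring of six atoms at the saddle point, in the exo arrangement, and along the path the bonds change in one stage. The optimised saddle point has C6-C4 at 2.13 Å at the transition state. On this distance, the forecast of 2.15 Å for C6-C4 came out 0.02 Å too long, which counts as a hit. The other contact appears as C9-C8 at 2.33 Å. The forecast of 2.55 Å for C9-C8 came out 0.22 Å too long. For reference, the closed ring has C9-C8 at 1.54 Å at the product end of the path and C6-C4 at 1.54 Å.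

The next question is how far the bonding has come. A convention is needed here: by bond order is meant the Wiberg bond order in the IAO basis, by charge the IAO charge, at B3LYP-D3(BJ)/def2-SVP. Computed on that footing, C6-C4 stands at 41% of its change in bond order at the transition state, and C9-C8 stands at 34% of its change in bond order. Across the pair, the two forming bonds have made 38% of their change in bond order on average. The six changing bonds yield a synchronicity of 0.90 at the transition state. As to the place of the saddle point on the path, the blind forecast that the transition state would be early holds: the transition state is early.

Electron flow between the molecules can be stated as well: partner A has given up 0.15 e of charge at the transition state. The frontier orbitals give a gap of 4.2 eV from the HOMO of partner A to the LUMO of partner B at B3LYP-D3(BJ)/def2-SVP.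

Last comes the energy. The convention: the level is PBE0-D3(BJ)/def2-TZVP//B3LYP-D3(BJ)/def2-SVP in the gas phase and the energies are given in electronic energy, unless something else is named; a barrier is counted from the separated molecules. The ring closure comes with a -47.6 kcal/mol reaction energy in electronic energy between the separate, relaxed molecules of the two sides at PBE0-D3(BJ)/def2-TZVP//B3LYP-D3(BJ)/def2-SVP in the gas phase. A decomposition of the climb is available: the 24.0 kcal/mol of electronic energy to distort partner A, the 13.5 kcal/mol of electronic energy to distort partner B and the electronic interaction energy of -24.9 kcal/mol between them add up to the barrier of 12.6 kcal/mol in electronic energy above the separated molecules at B3LYP-D3(BJ)/def2-SVP in the gas phase. The question itself is answered by a 15.1 kcal/mol barrier in electronic energy above the separated molecules at PBE0-D3(BJ)/def2-TZVP//B3LYP-D3(BJ)/def2-SVP in the gas phase. Regarding that height, the blind forecast of 15.0 kcal/mol for the barrier in electronic energy above the separated molecules at PBE0-D3(BJ)/def2-TZVP//B3LYP-D3(BJ)/def2-SVP in the gas phase came out 0.1 kcal/mol too low, which counts as a hit.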